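Two bonds have to form in `[cH:2]1[cH:4][n:3][n:9][cH:8][n:10]1.CN(C)[CH:7]=[CH2:1]>>CN(C)[C@@H:7]1[C@@H:8]2[N:9]=[N:3][C@@H:4]([CH:2]=[N:10]2)[CH2:1]1`: C4-C1 and C8-C7. No bond breaks outright. C1-C7 drops to a single bond. N3-N9 rises to a double bond, and so does C2-N10. C4-N3, N9-C8, C2-C4 and C8-N10 each drop to a single bond. C4 and C8 become bridgeheads, joined by three bridges: N3 and N9, C2 and N10, C1 and C7. C7 carries the dimethylamino group, and C1 is the methylene end.

The step drawn here, read from left to right, is a Diels-Alder reaction of an azine with an alkene.

I commit to the open questions now. How high is the saddle point? How does its number move with the kind of energy? From which zero do I count?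

I need a convention: unless something else is named, an energy here is an electronic energy at ωB97M-V/def2-TZVP on geometries from B3LYP-D3(BJ)/def2-SVP in the gas phase, and a barrier is counted from the separated molecules.

I start with the bare electronic energy. The step costs a 19.1 kcal/mol barrier in electronic energy above the separated molecules at ωB97M-V/def2-TZVP//B3LYP-D3(BJ)/def2-SVP in the gas phase.

I take one step along the kinds of energy. The calculation gives a 20.7 kcal/mol barrier in electronic energy with zero-point energy above the separated molecules at ωB97M-V/def2-TZVP//B3LYP-D3(BJ)/def2-SVP in the gas phase.

Now enthalpy. I write down a 20.1 kcal/mol barrier in enthalpy above the separated molecules at ωB97M-V/def2-TZVP//B3LYP-D3(BJ)/def2-SVP in the gas phase.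

Then free energy, with every vibration harmonic. Here I get a 33.4 kcal/mol barrier in free energy (harmonic, 1 atm) above the separated molecules at ωB97M-V/def2-TZVP//B3LYP-D3(BJ)/def2-SVP in the gas phase.

The low modes are next. The treatment after Grimme gives each vibration an entropy between that of a harmonic oscillator and that of a free rotor, nearer the rotor the softer the vibration, while zero-point energy and enthalpy stay harmonic. With it I reach a 34.0 kcal/mol barrier in free energy (low modes after Grimme, 1 atm) above the separated molecules at ωB97M-V/def2-TZVP//B3LYP-D3(BJ)/def2-SVP in the gas phase.

The standard state is the last thing to change. I note a 31.5 kcal/mol barrier in free energy (harmonic, 1 M) above the separated molecules at ωB97M-V/def2-TZVP//B3LYP-D3(BJ)/def2-SVP in the gas phase. Beside it I place a 32.2 kcal/mol barrier in free energy (low modes after Grimme, 1 M) above the separated molecules at ωB97M-V/def2-TZVP//B3LYP-D3(BJ)/def2-SVP in the gas phase.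

So far every barrier starts from the separated molecules. Now I put the zero at the complex of the two partners. The step then costs a 24.5 kcal/mol barrier in electronic energy above the complex of the two partners at ωB97M-V/def2-TZVP//B3LYP-D3(BJ)/def2-SVP in the gas phase.

I repeat that move for free energy. The calculation has a 27.9 kcal/mol barrier in free energy (harmonic, 1 atm) above the complex of the two partners at ωB97M-V/def2-TZVP//B3LYP-D3(BJ)/def2-SVP in the gas phase.

How far apart do the two zeros lie? Counted from the complex of the two partners the barrier in electronic energy at B3LYP-D3(BJ)/def2-SVP in the gas phase is 8.0 kcal/mol higher than counted from the separated molecules. Keep basis-set superposition in mind: with a double-zeta basis, partners that sit close use each other's basis functions, so the complex and the saddle point both come out a few kcal/mol too low relative to the separated molecules.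

Where does the step lead? The bicyclic product at the end of the path comes with a reaction energy of -7.4 kcal/mol in electronic energy between the minima at the two ends of the path at ωB97M-V/def2-TZVP//B3LYP-D3(BJ)/def2-SVP in the gas phase. My second entry for the same path is a reaction energy of -1.0 kcal/mol in electronic energy between the minima at the two ends of the path at B3LYP-D3(BJ)/def2-SVP in the gas phase.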